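Trace the step `N#CC[N:6]=[N+:7]=[N-:8].C=CC(=O)[CH:1]=[CH2:4]>>C=CC(=O)[C@@H:1]1[N:8]=[N:7][N:6](CC#N)[CH2:4]1` along its path from the reactant end to the product end, and state how high its barrier is and where its transition state lies.

The bonds change in a ring of five atoms: N6, N7 and N8 of the azide `N#CC[N:6]=[N+:7]=[N-:8]`, and C1 and C4 of one of the two carbon-carbon double bonds of `C=CC(=O)[CH:1]=[CH2:4]`. N6 bears the methylene group that carries the cyano group, and N8 is the terminal nitrogen of the azide, with N7 in the middle. N7 carries a formal plus charge and N8 a formal minus charge; the ring as drawn has neither. C1 stands on the carbonyl carbon, and C4 is the methylene end of the same double bond. The cyano group, the carbonyl group and the second vinyl group all stand outside the ring, and none of their bonds is drawn as changing.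

Two bonds form, N6-C4 and N8-C1, and they close the ring. C4-C1 drops to a single bond, and N6-N7 drops to a single bond. N7-N8 is drawn double on both sides of the arrow. In the ring as drawn, C1 is bonded to N8 and C4, and N6 is bonded to N7, C4 and the methylene group with the cyano group.

The step drawn here, read from left to right, is a 1,3-dipolar cycloaddition of an azide to an alkene.

At the transition state the carbonyl group on C1 is s-cis, with its oxygen on the same side of its bond to C1 as the double bond C4-C1. Along the path the bonds change in one stage.

Here the level is B3LYP-D3(BJ)/def2-SVP in the gas phase, energies are told in electronic energy and a barrier is measured from the complex of the two partners, save where something else is named. By bond order is meant the Wiberg bond order in the IAO basis.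

The bonds to watch are N6-C4 and N8-C1: the point at 26% of the stretch of the path in which the bonds change has an electronic energy at B3LYP-D3(BJ)/def2-SVP in the gas phase of 14.5 kcal/mol above the complex of the two partners, with 2.21 Å for N6-C4 (bond order 0.20), 2.48 Å for N8-C1 (0.12).

Where does the transition state lie? 43% of the stretch of the path in which the bonds change lies before the transition state. The two forming bonds have made 36% of their change in bond order at the transition state, on average: by that measure (under 40% early, over 60% late) it is early; where it lies on the way, in per cent of the stretch, is another measure.

How high is the barrier? The calculation gives a barrier that comes to 17.5 kcal/mol above the complex of the two partners, in electronic energy at B3LYP-D3(BJ)/def2-SVP in the gas phase. Beside it stands a barrier that comes to 20.5 kcal/mol above the complex of the two partners, in electronic energy at ωB97M-V/def2-TZVP//B3LYP-D3(BJ)/def2-SVP in the gas phase.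

Now back to N6-C4 and N8-C1, at the close of the stretch: the point at 100% of the stretch of the path in which the bonds change has an electronic energy at B3LYP-D3(BJ)/def2-SVP in the gas phase of 12.6 kcal/mol below the complex of the two partners, with 1.50 Å for N6-C4 (bond order 0.94), 1.60 Å for N8-C1 (0.90).

At 100% of that stretch the path is not yet at its end: the energy there lies 5.4 kcal/mol above the minimum at the product end of the path. The step has a reaction energy of -18.0 kcal/mol between the minima at the two ends of the path, in electronic energy at B3LYP-D3(BJ)/def2-SVP in the gas phase.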